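`C/[N+:3]([CH2-:1])=[CH:9]/C.COC[N:8]=[CH2:6]`

Two bonds have to be made, C9-N8 and C1-C6, in the reaction `C/[N+:3]([CH2-:1])=[CH:9]/C.COC[N:8]=[CH2:6]>>COC[N:8]1[C@@H:9](C)[N:3](C)[CH2:1][CH2:6]1`. Neither partner has a bond that must be cut outright; instead, C9-N3 drops to a single bond and N8-C6 drops to a single bond.

As drawn, from left to right, this step is a 1,3-dipolar cycloaddition of an azomethine ylide to an imine.

The labels place the atoms. In the azomethine ylide `C/[N+:3]([CH2-:1])=[CH:9]/C`, N3 carries the formal positive charge and a methyl group. It is joined to C1, a methylene end with the formal negative charge, and by a double bond to C9, which bears a methyl group and a hydrogen. In the imine `COC[N:8]=[CH2:6]`, N8 holds the methoxymethyl group and is double-bonded to C6, a methylene end.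

The new bonds tie C9 to N8 and C1 to C6, so a ring closes. In the drawn product `COC[N:8]1[CH2:6][CH2:1][N:3](C)[C@@H:9]1C` the ring runs through N8, C9, N3, C1 and C6 and back to N8, five atoms in all. N3 keeps its methyl group, N8 its methoxymethyl group and C9 its methyl group, and C9 is drawn there as a stereocentre. Neither formal charge remains in that drawing. At the transition state the reacting atoms form a ring of five atoms, in the exo arrangement.

For what comes, unless something else is named, an energy here is an electronic energy at B3LYP-D3(BJ)/def2-SVP in the gas phase and a barrier is counted from the complex of the two partners. The bond orders are of Wiberg's kind, in the IAO basis and the charges are IAO charges.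

The pairs to look at are C9 with N8 and C1 with C6: the point at 1% of the stretch of the path in which the bonds change has an electronic energy at B3LYP-D3(BJ)/def2-SVP in the gas phase of 0.8 kcal/mol above the complex of the two partners, with 2.84 Å for C9-N8 (bond order 0.08), 2.64 Å for C1-C6 (0.15). For C9-N8 and C1-C6, the path runs in one stage.

How high is the barrier on the way to the bonds C9-N8 and C1-C6? The calculation gives a 3.1 kcal/mol barrier in electronic energy above the complex of the two partners at B3LYP-D3(BJ)/def2-SVP in the gas phase. Beside it stands a 4.5 kcal/mol barrier in electronic energy above the complex of the two partners at ωB97M-V/def2-TZVP//B3LYP-D3(BJ)/def2-SVP in the gas phase.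

How far have C9-N8 and C1-C6 come at the transition state? At the transition state the two forming bonds stand, on average, at 26% of their change in bond order; under 40% counts as early and over 60% as late, so it is early; the per cent of the stretch measures something else, the place on the way.

Where along the path does the transition state for closing C9-N8 and C1-C6 lie? The transition state lies at 31% of the stretch of the path in which the bonds change. The bonds to read there are C9-N8 and C1-C6: the point at 31% of the stretch of the path in which the bonds change has an electronic energy at B3LYP-D3(BJ)/def2-SVP in the gas phase of 3.1 kcal/mol above the complex of the two partners, with 2.57 Å for C9-N8 (bond order 0.21), 2.20 Å for C1-C6 (0.40).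

At 31% of that stretch the path is not yet at its end: the energy there lies 52.3 kcal/mol above the minimum at the product end of the path. The step has a -49.2 kcal/mol reaction energy in electronic energy between the minima at the two ends of the path at B3LYP-D3(BJ)/def2-SVP in the gas phase.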